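Two bonds have to be made in this step, `O=[C:7]=[CH:5]Cl.COC(C[CH:6]=[O:2])OC>>COC(C[C@@H:6]1[C@H:5](Cl)[C:7](=O)[O:2]1)OC`: C5-C6 and C7-O2. As drawn, from left to right, this step is a [2+2] cycloaddition of a ketene with a carbonyl compound to a beta-lactone. The ketene here is chloroketene, `O=[C:7]=[CH:5]Cl`. Its central carbon, C7, carries two double bonds, one to an unlabelled oxygen and one to C5. C5, the outer carbon of the ketene, bears the chlorine and one hydrogen. The carbonyl compound is an aldehyde, `COC(C[CH:6]=[O:2])OC`. Its carbonyl carbon, C6, bears one hydrogen and a methylene group, and it is doubly bonded to O2. The methylene group links C6 to a carbon that carries two methoxy groups and one hydrogen, a dimethyl acetal. That acetal carbon bears no label, and none of its bonds stands among those that change. Each molecule offers a pair of neighbouring atoms to the step: C5 and C7 from the ketene, C6 and O2 from the aldehyde. The new C5-C6 bond joins the outer ketene carbon to the aldehyde carbon, and the new C7-O2 bond joins the central ketene carbon to the aldehyde oxygen. C5-C7 drops to a single bond, and C6-O2 drops to a single bond. In the product, `COC(C[C@@H:6]1[C@H:5](Cl)[C:7](=O)[O:2]1)OC`, a four-membered lactone ring is new. C5 now bears the chlorine and a hydrogen, C6 bears a hydrogen and the side chain that ends in the acetal, and C7 is the lactone carbonyl carbon, bonded to O2. C5 and C6 are drawn as stereocentres. Geometries from B3LYP-D3(BJ)/def2-SVP; on them electronic energies in the gas phase, barriers from the separated molecules. This step's barrier is 19.6 kcal/mol at M06-2X/def2-TZVP and 19.0 kcal/mol at ωB97M-V/def2-TZVP: it moves by -0.6 kcal/mol. The class's own record, 357 steps computed alike: a median move of -0.9 kcal/mol, eight of ten from -1.3 kcal/mol to 0.0 kcal/mol: this step lies inside that span. What to allow for on a next step of this class computed alike: 0.9 kcal/mol around the barrier at M06-2X/def2-TZVP with the class's median added, as in eight of ten or more of these steps. Tried on this step: 18.7 kcal/mol expected, 19.0 kcal/mol found at ωB97M-V/def2-TZVP: off by 0.3 kcal/mol, inside the allowance.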